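The question is how high the barrier of the step `COc1ccccc1[C:6]#[C:3][CH2:5][O:9][S:4]C>>COc1ccccc1[C:6](=[C:3]=[CH2:5])[S@:4](C)=[O:9]` lies, how long the two changing bonds are at its transition state, and what that transition state looks like.

The forecaster reasoned that a large driving force should carry this step. The step drawn here, read from left to right, is a [2,3]-sigmatropic rearrangement of a propargylic sulfenate to an allenyl sulfoxide.

Reading the reactant from the left, a benzene ring carries a methoxy group, and the ring carbon next to the one bearing that group is bonded to C6. C6 is triple-bonded to C3, C3 is bonded to the methylene carbon C5, C5 is bonded to O9, O9 is bonded to S4, and S4 bears a methyl group. In the product, S4 is bonded to C6, to O9 and to its methyl group, while C6, C3 and C5 form an allene with C5 as a methylene end. One bond forms and one breaks: C6-S4 forms and C5-O9 breaks. In the same step the C6-C3 triple bond drops to a double bond, C3-C5 rises to a double bond, and O9-S4 rises to a double bond. The chain C6, C3, C5, O9, S4 has five atoms, so a bond between its two ends closes a ring of five atoms. The methoxy group and the methyl group on sulfur take no part in the bond changes as drawn.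

The forecaster pictured S4 attacking C6 as the bond to C5 gave way. The forecaster argued that a weak sulfur-oxygen single bond and an oxygen-carbon bond would be exchanged for a strong sulfur-oxygen double bond and a carbon-sulfur bond. It expected the alkyne to become an allene without much loss. The forecaster concluded that so strongly downhill a shift should have an early transition state. The breaking bond should then be only modestly stretched, and the forming bond should still be long. The forecaster thought that the aryl group with its ortho methoxy substituent would help by stabilizing the partial positive or radical-like character at C6 as sulfur approached. It expected conjugation with the developing allene to help as well. The barrier should therefore lie somewhat below that of a plain alkyl case.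

Now the energy of the step. Energies are given in electronic energy at ωB97M-V/def2-TZVP//B3LYP-D3(BJ)/def2-SVP in the gas phase, unless something else is named, and a barrier is counted from the minimum at the reactant end of the path. For the climb to the transition state, the calculation gives a barrier of 21.7 kcal/mol in electronic energy above the minimum at the reactant end of the path at ωB97M-V/def2-TZVP//B3LYP-D3(BJ)/def2-SVP in the gas phase. The blind forecast of 19.0 kcal/mol for the barrier in electronic energy above the minimum at the reactant end of the path at ωB97M-V/def2-TZVP//B3LYP-D3(BJ)/def2-SVP in the gas phase lies 2.7 kcal/mol under the calculated value. Across the whole step there is a reaction energy in electronic energy between the minima at the two ends of the path at ωB97M-V/def2-TZVP//B3LYP-D3(BJ)/def2-SVP in the gas phase that comes to -0.2 kcal/mol. At this level the step falls short of the large driving force that the forecaster expected.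

Then the geometry. For the bond that breaks, the optimised structures have C5-O9 measuring 1.43 Å at the reactant end of the path and C5-O9 measuring 1.78 Å at the transition state. The forecast of 2.05 Å for C5-O9 is 0.27 Å longer than the calculated value. The saddle point has, for the bond that forms, C6-S4 measuring 2.12 Å. The forecast of 2.45 Å for C6-S4 is 0.33 Å longer than the calculated value. The optimised product has C6-S4 measuring 1.88 Å at the product end of the path.

What remains is the bonding and the charge at the saddle point. The bond orders are of Wiberg's kind, in the IAO basis and the charges are IAO charges, at B3LYP-D3(BJ)/def2-SVP. The two bonds that form and break carry a bond order of 0.55 for C6-S4 at the transition state and a bond order of 0.55 for C5-O9. Around them the computed structure has a bond order of 1.39 for C3-C5, a bond order of 1.07 for O9-S4 and a bond order of 2.10 for C6-C3. On the sulfur atom the calculation has S4 with a charge of 0.32 e at the reactant end of the path and S4 with a charge of 0.78 e at the transition state. The oxygen atom bonded to it appears as O9 with a charge of -0.50 e at the reactant end of the path and O9 with a charge of -0.65 e at the transition state.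

How far have the two bonds come? C6-S4 has made 71% of its change in bond order, and C5-O9 has made 43% of its change in bond order. At the transition state, C5-O9 is less advanced than C6-S4. The computed saddle point has a synchronicity of 0.75 at the transition state. On average the two forming and breaking bonds stand at 57% of their change in bond order at the transition state. The path has a single stage. The blind forecast that the transition state would be early does not hold: this is a central transition state.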